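`CC(=O)[N-:6]/[N+:2](C)=[N:1]/C.C/[CH:5]=[CH:4]/C`

Methyl groups sit on N1, N2, C4 and C5, and an acetyl group sits on N6, in the reaction `CC(=O)[N-:6]/[N+:2](C)=[N:1]/C.C/[CH:5]=[CH:4]/C>>CC(=O)[N:6]1[N:2](C)[N:1](C)[C@@H:5](C)[C@@H:4]1C`. As drawn, from left to right, this step is a 1,3-dipolar cycloaddition of an azimine to an alkene. The azimine `C/[N:1]=[N+:2](\C)[N-:6]C(C)=O` is an open chain of three nitrogen atoms. N2, at its centre, carries the formal positive charge and a double bond to N1; N6, at the other end, carries the formal negative charge. The alkene `C/[CH:5]=[CH:4]/C` holds one double bond, C5-C4, each of its two carbons also bears one hydrogen, and the two methyl groups stand trans across that bond. Two bonds form: N1-C5 joins one end of the nitrogen chain to one alkene carbon, and N6-C4 joins the other end to the other alkene carbon. N1-N2 drops to a single bond, and C5-C4 drops to a single bond. The new ring in the product `CC(=O)[N:6]1[C@@H:4](C)[C@H:5](C)[N:1](C)[N:2]1C` has five atoms, three nitrogens in a row and two carbons; N1, N2 and N6 now bear no formal charge, and C4 and C5 each carry one ring nitrogen, one methyl group and one hydrogen besides their bond to each other. The two barriers told here count from the separated molecules; in this class two molecules meet at the saddle point; all at B3LYP-D3(BJ)/def2-SVP, geometries and harmonic frequencies too, as ideal gases at 298.15 K and 1 atm each. A free energy of activation holds more than the electronic barrier: the changes in zero-point energy and thermal enthalpy, and the entropy change times minus the temperature. The electronic barrier of this step, 3.9 kcal/mol, becomes 19.0 kcal/mol in free energy: the correction amounts to +15.1 kcal/mol. The entropy term alone comes to +14.2 kcal/mol: at the saddle point two molecules move as one unit, and free motion has turned into vibration. Over 198 counted steps of the class: a median correction of +15.4 kcal/mol, +14.1 kcal/mol to +16.4 kcal/mol for four in five; this step's correction lies inside that range. With only the electronic barrier of a further step in hand: add 15.4 kcal/mol, keep 1.3 kcal/mol as margin; at least four of five counted steps lay inside. This step's own sum, 19.3 kcal/mol, misses the computed 19.0 kcal/mol by 0.3 kcal/mol: inside the margin. This step's electronic barrier is better taken from ωB97M-V/def2-TZVP, which on the same geometries gives 11.0 kcal/mol.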